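Every bond stays put through this step, and the stereocentre on the tetrahydroquinoline stays too, with both ends carrying the same drawing: `N#Cc1cc2c(N(Cc3cncn3C)C[C@H](C2)N([CH2:8][CH:2]2[CH2:1][CH2:3][N:6]([CH2:9][CH2:5]2)[C:4](CC(C)(C)C)=[O:7])S(c2ncccc2)(=O)=O)cc1`. The motion is a piperidine ring passing out of its chair. Walk the ring first: C2 bonds to C1 and C5, C1 goes on to C3, C5 goes on to C9, and both C3 and C9 end on N6. Those four ring carbons are plain methylenes. C2 holds C8, a methylene leading to the sulfonamide nitrogen, and that nitrogen carries the pyridine sulfonyl group plus the tetrahydroquinoline with its nitrile and its methylimidazole arm. Across the ring from C2, N6 holds C4, the amide carbonyl with O7 and a neopentyl tail. Both geometries and energies come from OrbMol v2 (a neural network potential). Which way does the heavy arm on C8 point at the start? C8 on C2 is equatorial in the starting chair. Where does the ring go once it leaves? The two minima are a chair and a boat-like form. Does N6 stay pyramidal along the way? The total of the bond angles around N6 is about 355° in the chair, 360° in the transition structure and about 360° in the boat-like form. How deep does the fold get? The ring's puckering amplitude goes from 0.57 Å in the chair to 0.60 Å at the saddle point and to 0.75 Å in the boat-like form. Does the amide stay flat at the top of the path? At the saddle point the tilt about N6-C4, counted from flat, comes to about 5°. Now the energies. Barriers count from the first minimum, in gas-phase electronic energy. The path crosses a saddle point 10.2 kcal/mol above the start. The path started from one starting conformer. How does the far side compare with the start? The second minimum sits 4.2 kcal/mol above the first. The potential aims to copy ωB97M-V/def2-TZVPD. The last entry in my notes is a return barrier of 6.0 kcal/mol. Other ways out of this chair, and the other chair, were not computed.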